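`CC(C)/[CH:4]=[S+:7]/[O-:1].c1coc([CH:6]=[CH2:9])n1`

The ring in which the bonds change holds five atoms at the transition state, C4, S7, O1, C6 and C9, and its shape there is endo. These atoms come from the two partners of this reaction: `CC(C)/[CH:4]=[S+:7]/[O-:1].c1coc([CH:6]=[CH2:9])n1>>CC(C)[C@@H:4]1[S:7][O:1][C@H:6](c2ncco2)[CH2:9]1`.

What does each partner bring? One partner, `CC(C)/[CH:4]=[S+:7]/[O-:1]`, is a chain of three atoms. C4 is double-bonded to S7, and S7 is single-bonded to O1. S7 carries a formal positive charge and O1 a formal negative charge. C4 also bears one hydrogen and an isopropyl group. The other partner, `[CH2:9]=[CH:6]c1ncco1`, brings the C9-C6 double bond. C9 is a methylene end, and C6 bears one hydrogen and a five-membered ring with one oxygen and one nitrogen. That ring is joined to C6 through the ring carbon lying between its oxygen and its nitrogen.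

Which atoms become bonded? The product is drawn as `CC(C)[C@H:4]1[CH2:9][C@@H:6](c2ncco2)[O:1][S:7]1`. The two ends of the chain, C4 and O1, are now bonded to the two ends of the vinyl group. C4-C9 forms and O1-C6 forms, so two bonds form.

What becomes of the bonds already there? C4-S7 drops to a single bond, and C9-C6 drops to a single bond. S7-O1 is drawn single on both sides, and the formal charges on S7 and O1 are gone in the product.

What does the product look like? It is a five-membered ring in which O1 is bonded to S7 and C6, and C9 is a methylene between C4 and C6. The isopropyl group stays on C4, the ring with oxygen and nitrogen stays on C6, and both of these carbons are stereocentres as drawn.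

How high is the barrier to this ring closure? Each number in a solvent rests on single points at the gas-phase geometries, in electronic energy at B3LYP-D3(BJ)/def2-SVP, and is set against the gas phase; the barrier is counted from the complex of the two partners; up to 0.5 kcal/mol counts as about the same. For this ring closure the calculation gives a barrier of 10.0 kcal/mol in the gas phase.

In acetonitrile the conductor-like model raises the barrier by 0.6 kcal/mol and SMD raises it by 0.1 kcal/mol: the second counts as about the same as in the gas phase. In toluene the conductor-like model raises the barrier by 0.4 kcal/mol and SMD leaves it unchanged to the tenth of a kcal/mol: both count as about the same as in the gas phase. Between the two solvents in the conductor-like model the barrier differs by 0.2 kcal/mol, which counts as about the same.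

Charges are IAO charges. The labelled atoms are O1, C4 and S7 of the chain and C6 and C9 of the vinyl group, and at them C4-C9 and O1-C6 form and C4-S7 and C9-C6 drop to single bonds. The labelled atoms bear 0.32 e less charge, whatever its sign, at the transition state than at the reactant end of the path. Take 100 steps computed alike whose labelled atoms bear over 0.10 e less charge, signs aside, at the transition state: acetonitrile in the conductor-like model lowers the barrier in 31 of them, leaves it about the same in 35 and raises it in 34; this step is among the 34 with the higher barrier; in SMD acetonitrile leaves this step's barrier about the same. With the geometries unchanged, a better level, ωB97M-V/def2-TZVP, gives this step a gas-phase barrier of 18.4 kcal/mol.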